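How high is the barrier when this copper hydride meets its alkene, and where does the energy stand once the step is over? The case under discussion is drawn here: `[CuH:4]<-1(<-[CH:3](=[CH2:1]1)[C@@H](N)CCC(=O)N1CCC(CC1)C(=O)OC)<-[C]1N(C)C(=C(N1C)C)C>>[Cu:4]([CH2:1][CH2:3][C@H](CCC(=O)N1CCC(C(=O)OC)CC1)N)<-[C]1N(C(C)=C(N1C)C)C`

The drawing shows an insertion of an alkene into a copper-hydrogen bond that leaves copper on the end carbon. Cu4 holds H4 and the alkene C1-C3, whose end carbon C1 is a methylene and whose inner carbon C3 carries the substituent: a carbon bearing an amino group and a chain that ends in an amide of a six-membered nitrogen ring with a methyl ester on it. Behind the energies and structures stands OrbMol v2, a neural network potential; it was trained to reproduce ωB97M-V/def2-TZVPD, and a small network, taught at that level on copper hydride insertions that leave copper on the inner carbon and on like steps at other metals, but on none that leave copper on the end carbon, corrected both geometries and energies. At the start Cu4 holds a tetramethyl imidazolylidene carbene. An arrow shows a ligand atom that lends electrons to the metal, and neighbouring carbons with arrows are held side-on as one unit.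

Which atoms move? By the drawing, C3-H4 forms, and Cu4-H4 and Cu4-C3 break. Which way does the hydrogen add, and who settled that? The drawing set the direction of addition, the calculation did not choose it, and the direction that puts Cu4 on C3 is not covered here. Did any other part of the molecule enter the comparison? No other reactive group of the molecule was tried. Which spin state applies? All three points were calculated as singlets.

The shape at the three points comes next, starting with the hydride. In the reactant form Cu4-H4 is 1.57 Å, at the saddle point 1.61 Å. Cu4-C3 is 2.04 Å in the reactant form and 2.03 Å in the transition structure. The hydrogen in transit and the alkene carbons complete the picture. At the saddle point C3-H4 is 1.63 Å, and C3-C1 is 1.38 Å in the reactant form and 1.44 Å at the saddle point. Bond lengths at the end are left out, as too few were checked.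

How far does the energy climb, and where does it land? Barriers are counted from the first minimum, as gas-phase electronic energy. From that zero the step takes a climb of 11.1 kcal/mol to the saddle point. The barrier comes from a single initial conformer. The step ends 27.0 kcal/mol below its start, and the product form faces a return barrier of 38.1 kcal/mol. Zero-point energy is left out of the electronic energies, while a hydrogen moves in this step.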